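`N#Cc1cccc([C@@H:6]2[CH2:1][C:5](=O)[CH2:9]2)c1`

What becomes of the bonds C1-C6, C9-C5, C1-C5 and C6-C9 in `N#Cc1cccc([C@@H:6]2[CH2:1][C:5](=O)[CH2:9]2)c1>>N#Cc1cccc([CH:6]=[CH2:9])c1.O=[C:5]=[CH2:1]`?

The step drawn here, read from left to right, is a [2+2] cycloreversion of a cyclobutanone to a ketene and an alkene.

What is the molecule on the left? It is `N#Cc1cccc([CH:6]2[CH2:1][C:5](=O)[CH2:9]2)c1`, a four-membered ring of carbon atoms in which C6 is joined to C1 and C9, and C5 closes the ring between C1 and C9.

Which bonds are gone on the right? C1-C6 breaks and C9-C5 breaks. These two bonds are opposite edges of the ring and share no atom.

Which bonds are new on the right? No new pair of atoms is joined. C1-C5 rises to a double bond, and C6-C9 rises to a double bond.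

What are the two molecules on the right? One is `[CH2:1]=[C:5]=O`, the ketene, with C1 as its methylene end and C5 as the carbon that bears the oxygen. The other is `[CH2:9]=[CH:6]c1cccc(C#N)c1`, the alkene, with C9 as its methylene end and C6 as the carbon attached to the benzene ring.

What sits at the reacting atoms? C5 is the carbonyl carbon of the ketone. C6 carries one hydrogen and a benzene ring with a cyano group meta to C6. C1 and C9 each carry two hydrogens.

A reaction energy here is the product side's energy less the reactant side's, taken between the separate, relaxed molecules of the two sides; geometries, harmonic frequencies and energies are all computed at B3LYP-D3(BJ)/def2-SVP in the gas phase; the class is one in which one molecule becomes two. A correction of -4.5 kcal/mol leads from this step's reaction energy of 23.6 kcal/mol in electronic energy to 19.1 kcal/mol with zero-point energy. Splitting one molecule into two turns some vibrations into free motion; each vibration holds zero-point energy even at absolute zero, and the product side carries less of that energy. Whatever the class, over 8,144 computed steps in which one molecule becomes two, the largest with 24 non-hydrogen atoms, the median of the corrections is -3.8 kcal/mol and four in five fall between -5.0 kcal/mol and -2.4 kcal/mol; without a class to go by, the estimate is the electronic reaction energy less 3.8 kcal/mol, give or take 1.4 kcal/mol. Within the class, over 53 counted steps, the correction has its median at -4.6 kcal/mol; -5.0 kcal/mol to -4.4 kcal/mol holds four of five; this step's own correction lies inside that range. With the class known, take 4.6 kcal/mol off a further step's electronic reaction energy to get the one with zero-point energy, with a margin of 0.4 kcal/mol (how far that range reaches from its median); both margins are on the correction between the two kinds of energy, neither on the level's own error. For this step the coarser estimate is 19.8 kcal/mol, the computed value 19.1 kcal/mol: 0.7 kcal/mol away, inside the coarser rule's margin of 1.4 kcal/mol. By the class's median, 23.6 kcal/mol less 4.6 kcal/mol, the estimate for this step is 19.0 kcal/mol: a gap of 0.1 kcal/mol to the computed 19.1 kcal/mol, inside the class's margin of 0.4 kcal/mol; of the two the class's rule lands nearer.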